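On seeing `Cl[C:7]#[N+:9][N-:8]c1ccccc1.CC(=O)[C:3](C)=[CH2:4]>>CC(=O)[C@:3]1(C)[C:7](Cl)=[N:9][N:8](c2ccccc2)[CH2:4]1`, the forecaster thought of the unsubstituted carbon C4 as the electrophilic site of the double bond. It judged that C4 would also be the open end of that bond.

As drawn, from left to right, this step is a 1,3-dipolar cycloaddition of a nitrile imine to an alkene.

Which atoms take part? Partner A is `Cl[C:7]#[N+:9][N-:8]c1ccccc1`, which bears C7, N8 and N9, and partner B is `[CH2:4]=[C:3](C)C(C)=O`, which bears C3 and C4. Two bonds form, C7-C3 and N8-C4, while C3-C4 drops to a single bond and C7-N9 drops from a triple to a double bond. The product holds a ring of five atoms: C3, C7, N9, N8 and C4. On that ring, C3 carries a methyl and an acetyl group, C7 carries chlorine and N8 carries a phenyl group. C4 is the methylene end of the old double bond, and C3 is its substituted end.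

What should the transition state look like? The forecaster reasoned that C3 would be the reluctant end of the addition because it would become a quaternary centre. It argued that the chlorine on C7 would add to that reluctance. From the structures one would expect N8-C4 to be the shorter of the two forming bonds at the transition state, and C7-C3 should be the longer one. The forecaster expected both bonds to be long at that point.

How high should the barrier be? The forecaster reasoned that a reactive partner A and a strongly exothermic step would keep the barrier low. It also argued that building the quaternary carbon at C3 against the substituted carbon C7 would cost something.

Where on the path should the transition state lie? The forecaster concluded that a strongly exothermic step with a low barrier should have an early transition state.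

What does the calculation say about the energies? What follows is electronic energy at ωB97M-V/def2-TZVP on geometries from B3LYP-D3(BJ)/def2-SVP in the gas phase, with each barrier counted from the separated molecules, wherever nothing else is named. Across the whole step the calculation finds a reaction energy of -73.9 kcal/mol at ωB97M-V/def2-TZVP//B3LYP-D3(BJ)/def2-SVP in the gas phase, in electronic energy, between the separate, relaxed molecules of the two sides. The climb to the transition state comes out as a 5.9 kcal/mol barrier at ωB97M-V/def2-TZVP//B3LYP-D3(BJ)/def2-SVP in the gas phase, in electronic energy, above the complex of the two partners. The second figure for this climb is a 1.0 kcal/mol barrier at ωB97M-V/def2-TZVP//B3LYP-D3(BJ)/def2-SVP in the gas phase, in electronic energy, above the separated molecules. The blind forecast of 13.0 kcal/mol for the barrier in electronic energy above the separated molecules at ωB97M-V/def2-TZVP//B3LYP-D3(BJ)/def2-SVP in the gas phase turned out 12.0 kcal/mol too high.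

Is there a single transition state on the way? The optimised saddle point has a single imaginary frequency of 222i cm-1, and the path has a single stage.

Where do the forming bonds stand at that saddle point? The optimised structure has a C7-C3 distance of 2.41 Å at the transition state. The forecast of 2.40 Å for C7-C3 turned out 0.01 Å too short, which counts as a hit. For the other new bond the calculation has an N8-C4 distance of 2.41 Å. The forecast of 2.15 Å for N8-C4 turned out 0.26 Å too short. The path ends with a C7-C3 distance of 1.52 Å at the product end of the path and an N8-C4 distance of 1.47 Å.

What does reaching that geometry cost each partner? The electronic distortion energy of partner B at B3LYP-D3(BJ)/def2-SVP in the gas phase, 2.4 kcal/mol, is smaller than that of partner A, 8.0 kcal/mol. Against that cost stands an electronic interaction energy of -13.7 kcal/mol between the two distorted partners at the transition state at B3LYP-D3(BJ)/def2-SVP in the gas phase.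

How do the frontier orbitals of the two molecules line up? Partner A shows the HOMO of partner A at -6.1 eV at B3LYP-D3(BJ)/def2-SVP and the LUMO of partner A at -2.4 eV at B3LYP-D3(BJ)/def2-SVP. Partner B shows the HOMO of partner B at -6.9 eV at B3LYP-D3(BJ)/def2-SVP and the LUMO of partner B at -1.6 eV at B3LYP-D3(BJ)/def2-SVP. The gap from the HOMO of partner A to the LUMO of partner B at B3LYP-D3(BJ)/def2-SVP, 4.5 eV, and the gap from the HOMO of partner B to the LUMO of partner A at B3LYP-D3(BJ)/def2-SVP, 4.5 eV, are about the same.

What has passed between the partners at the saddle point? The bond orders are of Wiberg's kind, in the IAO basis and the charges are IAO charges, at B3LYP-D3(BJ)/def2-SVP. On this scheme, partner A has given up 0.04 e of charge at the transition state, and partner B has taken up 0.04 e of charge at the transition state.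

How far have the bonds come? The forming bonds show C7-C3 with a bond order of 0.17 at the transition state and N8-C4 with a bond order of 0.20. The bonds of the old framework show C7-N9 with a bond order of 2.01, C3-C4 with a bond order of 1.64 and N9-N8 with a bond order of 1.41. Measured against the whole path, C7-C3 stands at 17% of its change in bond order, and N8-C4 stands at 19% of its change in bond order. The two forming bonds have made 18% of their change in bond order on average. At the transition state, N8-C4 and C7-C3 are about equally far along. That settles the place of the saddle point on the path: the blind forecast that the transition state would be early holds: this is an early transition state.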